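`C[C:4]1=[N+:7]([O-:3])CCC1.C1COC([C:1]#[CH:9])O1`

What does swapping the group on C1 of a terminal alkyne do to the barrier when that alkyne closes a ring onto a cyclic nitrone? Here is one member as drawn: `C[C:4]1=[N+:7]([O-:3])CCC1.C1COC([C:1]#[CH:9])O1>>C[C@:4]12CCC[N:7]1[O:3][C:1](C1OCCO1)=[CH:9]2`. The nitrone `C[C:4]1=[N+:7]([O-:3])CCC1` is a five-membered ring with a methyl group on C4, a double bond from C4 to N7, and O3 on the positively charged N7. The alkyne `[CH:9]#[C:1]C1OCCO1` has a hydrogen on C9 and the 1,3-dioxolan-2-yl group on C1. In the second member the alkyne is `[CH:9]#[C:1]CC(=O)OC`, with (methoxycarbonyl)methyl on C1; the nitrone stays the same. In both, C4-C9 and O3-C1 form in the same step, C1-C9 drops from a triple to a double bond, and C4-N7 drops to a single bond. The changed group sits directly on C1, an atom that gains a bond, and one atom away from C9, which gains one too.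

Does the swap move the barrier at all? Does it reach O3-C1, the new bond at its own carbon? Does it reach across to C4-C9? And where does the step end?

What follows is electronic energy at ωB97M-V/def2-TZVP on geometries from B3LYP-D3(BJ)/def2-SVP in the gas phase, with each barrier counted from the complex of the two partners, wherever nothing else is named. On that footing, going from the (methoxycarbonyl)methyl member to the 1,3-dioxolan-2-yl member lowers the barrier in electronic energy above the complex of the two partners at ωB97M-V/def2-TZVP//B3LYP-D3(BJ)/def2-SVP in the gas phase by 2.6 kcal/mol, from 22.7 kcal/mol to 20.1 kcal/mol.

The charges are IAO charges and the bond orders are of Wiberg's kind, in the IAO basis, at B3LYP-D3(BJ)/def2-SVP. Now the two transition states, side by side. Placed along the path, the transition state is early in both members. The bond to ask about at the changed carbon is O3-C1. The two members are about the same in the O3-C1 distance, the charge on C4, the charge on O3 and the charge on C9, all at the transition state. Then comes C4-C9, the new bond at the alkyne's other end. The calculation has C4-C9 at 2.16 Å at the transition state of the (methoxycarbonyl)methyl member, and C4-C9 at 2.19 Å at the transition state of the 1,3-dioxolan-2-yl member. Back on C1 itself, what charge does the carbon carry? The charge on C1 at the transition state of the (methoxycarbonyl)methyl member, 0.03 e, is more positive than that at the transition state of the 1,3-dioxolan-2-yl member, -0.02 e.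

Now the end of the path. The reaction energy in electronic energy between the minima at the two ends of the path at ωB97M-V/def2-TZVP//B3LYP-D3(BJ)/def2-SVP in the gas phase for the 1,3-dioxolan-2-yl member, -42.3 kcal/mol, is lower than that for the (methoxycarbonyl)methyl member, -38.7 kcal/mol.

The geometry's own level gives a second reading of the same transition states. One member has a barrier of 20.5 kcal/mol in electronic energy above the complex of the two partners at B3LYP-D3(BJ)/def2-SVP in the gas phase for the (methoxycarbonyl)methyl member. The other shows a barrier of 18.6 kcal/mol in electronic energy above the complex of the two partners at B3LYP-D3(BJ)/def2-SVP in the gas phase for the 1,3-dioxolan-2-yl member.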